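Take the drawing `CC(=O)O[C@H]1C[C@@H:2]2[CH:3]=[CH:8][C@H:5]1[C:6](=O)[O:9]2>>O=[C:6]=[O:9].CC(=O)O[C@H]1C[CH:2]=[CH:3][CH:8]=[CH:5]1` and look at what sits on the reacting atoms. C5 carries the carbonyl carbon C6 of the ring ester bridge, and the ring carbon next door to C5 carries the acetate ester group. C2 carries the bridge oxygen O9, and its ring neighbour on the far side from C3 is a plain methylene. Between C2 and C5 runs the double bond C8-C3.

The step drawn here, read from left to right, is a retro-Diels-Alder loss of carbon dioxide from the bicyclic adduct of a 2-pyrone and an alkene.

Two bonds break: C5-C6 and C2-O9. In the same step C5-C8 rises to a double bond, C3-C2 rises to a double bond, C8-C3 drops to a single bond, and O9-C6 rises to a double bond. That leaves carbon dioxide and a ring with two double bonds, with the acetate still on it.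

A barrier in a paper is always a barrier at some level. So how high is this saddle point, and how far does that number differ from level to level? And what is the balance between the two sides at each level?

The saddle point and the minima on both sides were optimised at B3LYP-D3(BJ)/def2-SVP. Every other level here is a single point on those geometries. For the energies that come now, the level is B3LYP-D3(BJ)/def2-SVP in the gas phase, the energies are given in electronic energy and a barrier is counted from the reactant at its lowest located minimum, unless something else is named.

Shifts come ahead of the barriers. Change the basis set alone, and with B3LYP-D3(BJ)/def2-SVP as the reference, B3LYP-D3(BJ)/6-31G(d)//B3LYP-D3(BJ)/def2-SVP moves the barrier, counted from the reactant at its lowest located minimum, by no more than 0.5 kcal/mol, in electronic energy in the gas phase: the two values count as about the same. Change both functional and basis set, and with B3LYP-D3(BJ)/def2-SVP as the reference, M06-2X/6-31G(d)//B3LYP-D3(BJ)/def2-SVP gives a barrier, counted from the reactant at its lowest located minimum, that is 9.1 kcal/mol higher, in electronic energy in the gas phase. Both differ again at the next name, and with B3LYP-D3(BJ)/def2-SVP as the reference, ωB97M-V/def2-TZVP//B3LYP-D3(BJ)/def2-SVP gives a barrier, counted from the reactant at its lowest located minimum, that is 7.2 kcal/mol higher, in electronic energy in the gas phase. The last name differs in both as well, and with B3LYP-D3(BJ)/def2-SVP as the reference, ωB97X-D/def2-TZVP//B3LYP-D3(BJ)/def2-SVP gives a barrier, counted from the reactant at its lowest located minimum, that is 5.5 kcal/mol higher, in electronic energy in the gas phase.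

Now the barriers themselves, in that order, with the geometry's own level at the head. In the calculation, with the saddle point and the minima on both sides kept as optimised at B3LYP-D3(BJ)/def2-SVP, the barrier in electronic energy above the reactant at its lowest located minimum in the gas phase comes to 31.2 kcal/mol at B3LYP-D3(BJ)/def2-SVP, 30.7 kcal/mol at B3LYP-D3(BJ)/6-31G(d), 40.3 kcal/mol at M06-2X/6-31G(d), 38.4 kcal/mol at ωB97M-V/def2-TZVP and 36.7 kcal/mol at ωB97X-D/def2-TZVP.

Now the balance between the two sides of the drawing, in the same order of levels. The geometry's own level gives a reaction energy of -3.1 kcal/mol between the separate, relaxed molecules of the two sides, in electronic energy at B3LYP-D3(BJ)/def2-SVP in the gas phase. Changing the basis set alone gives a reaction energy of -1.7 kcal/mol between the separate, relaxed molecules of the two sides, in electronic energy at B3LYP-D3(BJ)/6-31G(d)//B3LYP-D3(BJ)/def2-SVP in the gas phase. The next name in the order gives a reaction energy of 3.7 kcal/mol between the separate, relaxed molecules of the two sides, in electronic energy at M06-2X/6-31G(d)//B3LYP-D3(BJ)/def2-SVP in the gas phase. Then comes a reaction energy of -1.6 kcal/mol between the separate, relaxed molecules of the two sides, in electronic energy at ωB97M-V/def2-TZVP//B3LYP-D3(BJ)/def2-SVP in the gas phase. The order ends with a reaction energy of -5.8 kcal/mol between the separate, relaxed molecules of the two sides, in electronic energy at ωB97X-D/def2-TZVP//B3LYP-D3(BJ)/def2-SVP in the gas phase.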